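A: The forecaster could see the two drawn structures, the list of bonds that change and the method. It saw no energy, no length and no bond order from the calculation.

B: Then start with the drawing. What is on the page?

A: The open form is `C[C:3](=[O:2])/[C:5](N)=[C:4](/C)O` and the closed form is `C[C:3]12[O:2][C:5]1(N)[C:4]2(C)O`. The chain runs O2, C3, C5, C4. C5 carries the amino group, C4 carries a hydroxyl group and a methyl group, and C3 carries a methyl group.

B: And the changes?

A: C4-C3 forms and C5-O2 forms. The double bond of C5-C4 drops to a single bond. The carbonyl bond C3-O2 drops to a single bond. The product holds two three-membered rings that share the bond between C3 and C5.

B: How did the forecaster argue toward a barrier?

A: The forecaster reasoned that a conjugated chain would have to fold into a cage of two fused small rings. It reasoned that the amino and hydroxyl groups would steady the open form through delocalization into the carbonyl group, but it was mistaken about the amino group, which is cross-conjugated: only the hydroxyl group can donate into the carbonyl group. It thought that this delocalization would be given up on closure, so the substituents should raise the barrier if they did anything. The forecaster concluded that the climb should be very costly.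

B: And the place of the saddle point?

A: The forecaster expected the closure to cost a great deal of energy overall. It inferred that the saddle point should therefore look like the cage. For the two new bonds it expected both to have closed a good part of their distance by then, and it expected the carbon-oxygen contact to be somewhat the tighter of the two.

B: Now the calculation. Geometry to begin with?

A: The reacting atoms form a ring of four atoms, and the calculation gives a single imaginary frequency of 399i cm-1. At that point it finds lengths of 1.66 Å for C4-C3 and 2.21 Å for C5-O2 at the transition state. For reference, the closed cage has C4-C3 at 1.51 Å at the product end of the path and C5-O2 at 1.49 Å.

B: How far are the two bonds in electronic terms?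

A: A word on terms: by bond order is meant the Wiberg bond order in the IAO basis, by charge the IAO charge, at B3LYP-D3(BJ)/def2-SVP. On that footing, the bond order of C5-O2 at the transition state, 0.26, is smaller than that of C4-C3, 0.71. In terms of progress, C4-C3 has covered 76% of the way to its product bond order at the transition state, while C5-O2 has covered 24% of the way to its product bond order.

B: Is that two events or one?

A: According to the calculation, the path has a single stage, and along the path C5-O2 lags behind C4-C3. The motion at the saddle point tells the same way: C4-C3 makes up 88% of the stretching of the two forming bonds in the imaginary mode.

B: What of the two bonds that were double?

A: The calculation gives C5-C4 with a bond order of 0.96 at the transition state and C3-O2 with a bond order of 1.15.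

B: Does charge pile up anywhere?

A: The calculation puts O2 with a charge of -0.45 e at the reactant end of the path and then O2 with a charge of -0.61 e at the transition state. Its partner shows C5 with a charge of -0.09 e at the reactant end of the path and C5 with a charge of 0.16 e at the transition state.

B: Then the energies.

A: The convention comes before them: the level is ωB97M-V/def2-TZVP//B3LYP-D3(BJ)/def2-SVP in the gas phase and the energies are given in electronic energy, unless something else is named; a barrier is counted from the minimum at the reactant end of the path. The calculation gives a 79.0 kcal/mol barrier in electronic energy above the minimum at the reactant end of the path at ωB97M-V/def2-TZVP//B3LYP-D3(BJ)/def2-SVP in the gas phase. For the closure as a whole it gives a reaction energy of 60.3 kcal/mol in electronic energy between the minima at the two ends of the path at ωB97M-V/def2-TZVP//B3LYP-D3(BJ)/def2-SVP in the gas phase.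

B: Take the guesses one by one. The height?

A: On the height, the blind forecast of 58.0 kcal/mol for the barrier in electronic energy above the minimum at the reactant end of the path at ωB97M-V/def2-TZVP//B3LYP-D3(BJ)/def2-SVP in the gas phase came out 21.0 kcal/mol too low.

B: The carbon-carbon distance?

A: There, the blind forecast of 2.05 Å for C4-C3 at the transition state came out 0.39 Å too long.

B: The carbon-oxygen distance?

A: For that one, the forecast of 1.95 Å for C5-O2 came out 0.26 Å too short.

B: And where the saddle point lies?

A: The calculation finds that the two forming bonds have made 50% of their change in bond order on average. On its position, the blind forecast that the transition state would be late does not hold: this is a central transition state.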